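Start with the drawing, `COC(=O)[N-:3][N+:8](C)=[CH2:2].FC(F)(F)C[C:7]#[CH:5]>>COC(=O)[N:3]1[N:8](C)[CH2:2][C:7](CC(F)(F)F)=[CH:5]1`. What sits on the reacting atoms? N3 carries a methoxycarbonyl group, N8 carries a methyl group, and C2 is a bare methylene end. On the alkyne, C5 is the terminal carbon with its one hydrogen, and C7 carries a methylene that bears the trifluoromethyl group. Two bonds form, C2-C7 and N3-C5, and a five-membered ring closes. In the ethoxy member the partner is `[CH:5]#[C:7]COCC`, with an ethoxy group on that same methylene. You see that the change sits on the carbon next to C7, and no reacting atom carries it directly.

What should that change do? The forecaster reasoned that the filled orbitals of the dipole would interact with the empty orbitals of the alkyne. An electron-poor alkyne should react more easily. The trifluoromethyl group was expected to pull density from the triple bond and lower its empty orbital. The forecaster thought that the ethoxy group would withdraw much less. It expected the methylene to weaken the effect and still leave a real gap, with the trifluoromethyl member lying below the ethoxy member.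

Now to the energies. The setting, unless another is named: electronic energy, ωB97M-V/def2-TZVP//B3LYP-D3(BJ)/def2-SVP, the gas phase, with a barrier measured from the separated molecules. The blind forecast that the trifluoromethyl member would have the lower barrier does not hold: the barrier in electronic energy above the separated molecules at ωB97M-V/def2-TZVP//B3LYP-D3(BJ)/def2-SVP in the gas phase for the trifluoromethyl member, 6.1 kcal/mol, is higher than that for the ethoxy member, 4.7 kcal/mol. As for the size of the gap, the blind forecast of 1.2 kcal/mol for the gap by which the trifluoromethyl member would lie below the other, both barriers taken in electronic energy above the separated molecules at ωB97M-V/def2-TZVP//B3LYP-D3(BJ)/def2-SVP in the gas phase, came out 2.6 kcal/mol too large. The barrier in electronic energy above the separated molecules at ωB97M-V/def2-TZVP//B3LYP-D3(BJ)/def2-SVP in the gas phase of the ethoxy member lies 1.4 kcal/mol below that of the trifluoromethyl member.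

Next, you look inside the transition states. By bond order is meant the Wiberg bond order in the IAO basis, by charge the IAO charge, at B3LYP-D3(BJ)/def2-SVP. The varied group stands beside C7. The bond to ask about is therefore C2-C7, and then N3-C5. How far has each come? At the transition state of the trifluoromethyl member, C2-C7 and N3-C5 are about equally far along; at the transition state of the ethoxy member, C2-C7 and N3-C5 are about equally far along. And where on the path do the two saddle points stand? The transition state is early in both members. What about the charges on the four atoms that take up the new bonds, and the evenness of the bond changes? The two members are about the same in the mean share of their change in bond order that the two forming bonds have made, the charge on C2, the charge on N3, the charge on C7, the charge on C5 and the synchronicity, all at the transition state.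

Where does the step end? The reaction energy in electronic energy between the separate, relaxed molecules of the two sides at ωB97M-V/def2-TZVP//B3LYP-D3(BJ)/def2-SVP in the gas phase for the trifluoromethyl member, -68.3 kcal/mol, and that for the ethoxy member, -68.4 kcal/mol, are about the same.

One more pair of barriers remains for you to set beside the first pair. The barrier in electronic energy above the separated molecules at B3LYP-D3(BJ)/def2-SVP in the gas phase for the ethoxy member, -0.9 kcal/mol, is lower than that for the trifluoromethyl member, 0.2 kcal/mol.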